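The bonds to be made and broken stand in `COC(=O)c1ccc(/[C:1]([CH:2]=[CH2:7])=[CH:9]/[CH:4]=[C:6]=O)cc1>>COC(=O)c1ccc([C:1]2=[CH:2][CH2:7][C:6](=O)[CH:4]=[CH:9]2)cc1`: C6-C7 is the new bond, and no bond between the labelled atoms is lost outright. The step drawn here, read from left to right, is a six-electron ring closure of a dienylketene to a cyclohexa-2,4-dienone.

What is the reactant? It is an open chain of six carbons, with an oxygen at one end. C7 is a methylene end, doubly bonded to C2. C2 is joined by a single bond to C1, and C1 is doubly bonded to C9. C9 is joined by a single bond to C4, and C4 is doubly bonded to C6. C6 is the ketene carbon: it has double bonds on two sides, one to C4 and one to the oxygen.

What is the product? It is a cyclic ketone. Its ring has six members, all of them carbon. Going round, they run C1, C2, C7, C6, C4, C9 and back to C1. C6 now is a carbonyl carbon, and C7 is a methylene group between C2 and C6.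

What becomes of the bonds along the chain? C6-C7 closes the ring. C2-C7 drops to a single bond, C6-C4 drops to a single bond, and C9-C1 drops to a single bond. C1-C2 rises to a double bond, and C4-C9 rises to a double bond. The carbon-oxygen double bond stands on both sides of the arrow.

What do the reacting atoms carry? C1 bears the one substituent on the chain, a benzene ring with a methyl ester group para to C1. This aryl group stays on C1 from reactant to product, and in the product it sits on a ring carbon of the diene part. C2, C9 and C4 each carry one hydrogen, and C7 carries two. C6 carries none. Each of these counts is the same in reactant and product, so no hydrogen moves. Of the two atoms of the new bond, C7 has its two hydrogens and C6 has its oxygen, and the aryl group stands on neither.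

Energies are electronic, at B3LYP-D3(BJ)/def2-SVP in the gas phase, counted from the minimum at the reactant end of the path; how far a bond has come means the share made of its change in Wiberg bond order between the path's two ends. This step's barrier is 6.8 kcal/mol and its reaction energy -28.0 kcal/mol. At the saddle point C6-C7 measures 2.20 Å (bond order 0.28). The 94 steps of its class, computed alike, have a median of 28% for how far the forming bond has come at the saddle point, and eight of ten lie between 25% and 29%; here it is 28%: this step lies at that median. Cut in two at their median reaction energy, -28.2 kcal/mol, these steps stand so: the more downhill half has its saddle points at a median of 27%, the other half at 28%: within a point of each other: in this class the two halves do not part; this step is of the less downhill half. Beside two other classes computed alike, from the most downhill on, each with its median reaction energy and the median of how far the bonds have come at its saddle points: a 1,3-dipolar cycloaddition of a nitrile sulfide to an alkene, 410 steps: -33.6 kcal/mol, 27%; this step's class, 94 steps: -28.2 kcal/mol, 28%; a loss of dihydrogen from a cyclohexa-1,4-diene to an arene, 45 steps: -3.4 kcal/mol, 47%. Eight of ten or more of the steps of this step's class keep within 3 points of its median; allow for as much on a next step of the class. At the more reliable ωB97M-V/def2-TZVP the median reaction energy for the 1,3-dipolar cycloaddition of a nitrile sulfide to an alkene would be about -44 kcal/mol in place of -33.6 kcal/mol.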